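The bonds to be made in `C[C:5](C)=[C:9]=O.FC(F)[C:4]#[CH:7]>>C[C:5]1(C)[C:9](=O)[C:4](C(F)F)=[CH:7]1` run between four labelled carbons: C5-C7 and C9-C4 form, C5-C9 drops to a single bond, and C4-C7 drops from a triple to a double bond. The step drawn here, read from left to right, is a [2+2] cycloaddition of a ketene with an alkyne to a cyclobutenone. The ketene carries its two cumulated double bonds on C9, which is bonded to C5 on one side and to the oxygen on the other and bears nothing else. C5 is the far end of that carbon-carbon double bond and carries two methyl groups and no hydrogen. The carbon-oxygen double bond stands outside the bonds that change and passes unaltered into the product. The alkyne is terminal: C7 carries one hydrogen, and C4 carries a difluoromethyl group, whose carbon holds two fluorines and one hydrogen. That group is the one substituent on the triple bond. Each molecule offers two adjacent carbons, and each new bond links a carbon of the ketene to a carbon of the alkyne. The pairing as drawn joins the dimethyl-substituted end of the ketene to the hydrogen-bearing end of the alkyne, and the carbonyl carbon to the end with the difluoromethyl group. No bond breaks outright and no atom leaves, so the two molecules give one product that holds all their atoms. New in it is a four-membered carbon ring of C5, C9, C4 and C7. C9 is now a ring ketone carbon, C5 a ring carbon bearing both methyl groups, and C4 and C7 share the ring's one double bond, with the difluoromethyl group on C4 and the hydrogen on C7. Both barriers are electronic energies in the gas phase, counted from the separated molecules, on geometries from B3LYP-D3(BJ)/def2-SVP. This step's barrier reads 27.1 kcal/mol at B3LYP/def2-SVP and 21.1 kcal/mol at B3LYP-D3(BJ)/def2-SVP, a move by -6.0 kcal/mol. For that change the class's median is -5.9 kcal/mol over 65 steps computed alike; eight of ten lie between -7.9 kcal/mol and -4.7 kcal/mol; this step lies inside that span. A next step of this class computed alike: its barrier at B3LYP/def2-SVP plus the class's median, give or take 2.0 kcal/mol, is what to expect at B3LYP-D3(BJ)/def2-SVP: it held in eight of ten or more of these steps. For this step the sum is 21.2 kcal/mol and the barrier at B3LYP-D3(BJ)/def2-SVP 21.1 kcal/mol: 0.1 kcal/mol apart, within the allowance; with nothing added the two barriers lie 6.0 kcal/mol apart; this step is one of the 65 steps counted.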